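The forecaster thought at once of a formyl group handed from nitrogen to an alkyne. The reactant is `O=[CH:7][NH:5]CC[C:1]#[CH:3]` and the product is `O=[CH:7]/[CH:3]=[C:1]1/CC[NH:5]1`. Read off the drawings, three bonds change hands. C7-N5 breaks. C7-C3 forms at the terminal alkyne carbon. N5-C1 forms at the inner alkyne carbon, and this closes the four-membered ring that holds the nitrogen. The triple bond C1-C3 drops to a double bond. The four reacting atoms C7, N5, C1 and C3 make up a ring of four at the transition state.

The forecaster reasoned that a four-centre shift of this kind should be hard, since the orbitals could overlap only poorly in so tight a cycle. It reasoned further that the amide bond would have to give up the delocalisation of the nitrogen lone pair into the carbonyl group. The forecaster argued that both alkyne carbons would be attacked from the same side, and that this should add to the cost. From these points it expected a barrier above that of ordinary six-centre pericyclic steps. The forecaster thought that conjugation between the nitrogen and the aldehyde in the product would make up in part for the cost of the small ring. The forecaster concluded that the transition state should be central, with both forming bonds expected to be stretched. The forecaster judged that the nitrogen should be the better nucleophile toward the alkyne, so it expected the new carbon-carbon distance to be the longer of the two forming distances.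

The energies at B97-D3/def2-mSVP are electronic energies in the gas phase, each side as the set optimised it: the energies and the saddle point come from the data set of Grambow, Pattanaik and Green, which checked that the motion of the imaginary mode fits the bonds that change and reports no path followed down from the saddle point. Ours, at B3LYP-D3(BJ)/def2-SVP on the set's geometries, are the bond orders (Wiberg, IAO basis), the IAO charges and any energy named at that level.

The geometry comes next. The saddle point shows C7-C3 at 2.42 Å and N5-C1 at 1.59 Å and C7-N5 at 1.55 Å at the transition state. For scale, the calculation gives C7-N5 at 1.37 Å in the reactant. On the other side it gives C7-C3 at 1.44 Å in the product and N5-C1 at 1.36 Å. The bond orders put the two forming bonds side by side: the bond order of N5-C1 at the transition state, 0.74, is larger than that of C7-C3, 0.22. The breaking amide bond shows a bond order of 0.82 for C7-N5 at the transition state, and the former triple bond shows a bond order of 2.01 for C1-C3. On how far each forming bond has come: C7-C3 has made 18% of its change in bond order, and N5-C1 has made 58% of its change in bond order. For the amide bond, C7-N5 has made 35% of its change in bond order. Over all three, the three forming and breaking bonds have made 37% of their change in bond order on average.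

The charges say where the electrons sit in this picture. On the terminal alkyne carbon the calculation gives a charge of -0.25 e on C3 in the reactant and then a charge of -0.47 e on C3 at the transition state. On the nitrogen it gives a charge of -0.33 e on N5 in the reactant and then a charge of -0.18 e on N5 at the transition state.

Now the energies. The calculation gives a 70.8 kcal/mol barrier above the reactant. For the step as a whole it gives a reaction energy of -10.6 kcal/mol. For the way back it gives a reverse barrier above the product that comes to 81.4 kcal/mol.

That leaves the verdicts, item by item. On the carbon-carbon distance: the blind forecast of 2.15 Å for C7-C3 at the transition state came out 0.27 Å too short. On the nitrogen-carbon distance: the forecast of 2.00 Å for N5-C1 came out 0.41 Å too long. On the place of the saddle point: the blind forecast that the transition state would be central does not hold: the transition state is early. On the height of the climb: the blind forecast of 55.0 kcal/mol for the barrier came out 15.8 kcal/mol too low.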